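The forecaster in this case could see the two structures, the bonds that change, the level of theory and the medium. It could see no number of the calculation: no energy, no length and no bond order.

The step as drawn is `FC(F)(F)[CH2:4]/[CH:10]=[CH:11]\[CH:2]=[CH:6]/[CH:7]=[CH2:1]>>FC(F)(F)/[CH:4]=[CH:10]/[CH:11]=[CH:2]\[CH:6]=[CH:7]/[CH3:1]`. Reading the labels, H4 sits on C4, the carbon that carries the trifluoromethyl group, and C4 is linked through C10, C11, C2, C6 and C7 to the methylene end C1. The H4-C4 bond breaks and the H4-C1 bond forms. C10-C11, C2-C6 and C7-C1 drop to a single bond, while C4-C10, C11-C2 and C6-C7 rise to a double bond. The product has a methyl group at C1, and the trifluoromethyl group stands on C4, now a doubly bonded carbon.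

As drawn, from left to right, this step is a [1,7]-sigmatropic hydrogen shift.

From these structures one would expect the chain to curl so that C1 and C4 approach each other. The forecaster argued that the cis double bonds inside the chain would allow this curl. It pictured a cyclic, helical transition state with the hydrogen bridging the two chain ends. It reasoned that this arrangement would be cheap in energy. The forecaster also reasoned that the trifluoromethyl group would strengthen H4-C4 slightly and make H4 a little harder to detach. That group should add a small increment to the barrier. The forecaster judged the barrier from these two arguments. It expected H4 to stand roughly midway between C4 and C1, with H4-C4 a touch shorter than H4-C1. The forecaster concluded that the transition state would be central.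

The calculation supplies the rest. For its energies, unless something else is named, an energy here is an electronic energy at ωB97M-V/def2-TZVP on geometries from B3LYP-D3(BJ)/def2-SVP in the gas phase, and a barrier is counted from the reactant at its lowest located minimum. Across the whole step the calculation gives a reaction energy of -0.2 kcal/mol in electronic energy between the separate, relaxed molecules of the two sides at ωB97M-V/def2-TZVP//B3LYP-D3(BJ)/def2-SVP in the gas phase. The step has to pass a 28.1 kcal/mol barrier in electronic energy above the reactant at its lowest located minimum at ωB97M-V/def2-TZVP//B3LYP-D3(BJ)/def2-SVP in the gas phase. The blind forecast of 24.0 kcal/mol for the barrier in electronic energy above the reactant at its lowest located minimum at ωB97M-V/def2-TZVP//B3LYP-D3(BJ)/def2-SVP in the gas phase was 4.1 kcal/mol too low.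

The geometry comes next. The optimised transition state has a single imaginary frequency of 1443i cm-1. Take the breaking bond, with H4-C4 at 1.11 Å at the reactant end of the path and H4-C4 at 1.38 Å at the transition state. The forecast of 1.40 Å for H4-C4 was 0.02 Å too long, which counts as a hit. The forming bond is its counterpart, with H4-C1 at 1.11 Å at the product end of the path and H4-C1 at 1.36 Å at the transition state. The forecast of 1.47 Å for H4-C1 was 0.11 Å too long. Side by side, H4-C1 at the transition state, 1.36 Å, and H4-C4, 1.38 Å, are about the same. In the motion across the saddle point, of the stretching of the two forming and breaking bonds in the imaginary mode, H4-C1 makes up 49%.

Charges and bond orders remain. Charges are IAO charges and bond orders are Wiberg bond orders in the IAO basis, at B3LYP-D3(BJ)/def2-SVP. Among the charges, the calculation has -0.29 e on C4 at the reactant end of the path and -0.25 e on C4 at the transition state. At the other terminus of the chain stand -0.28 e on C1 at the reactant end of the path and -0.34 e on C1 at the transition state. The migrating hydrogen itself carries 0.16 e on H4 at the reactant end of the path and 0.16 e on H4 at the transition state.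

Along the path the bonds change in one stage. The hydrogen is held between its two carbons by an H4-C4 bond order of 0.44 at the transition state and an H4-C1 bond order of 0.46. Along the chain, three bonds carry a C4-C10 bond order of 1.33, a C11-C2 bond order of 1.40 and a C6-C7 bond order of 1.44. The other three carry a C10-C11 bond order of 1.47, a C2-C6 bond order of 1.43 and a C7-C1 bond order of 1.37. For the hydrogen's two bonds, H4-C4 has covered 52% of the way to its product bond order, and H4-C1 has covered 49% of the way to its product bond order. The two forming and breaking bonds have made 50% of their change in bond order on average. Turning to the place of this structure along the reaction path, the blind forecast that the transition state would be central holds: the saddle point is central.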